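Let us put `[CH:8]#[N+:3][CH2-:9].C[C:5](C)=[CH:6]C(F)(F)F>>C[C:5]1(C)[CH:8]=[N:3][CH2:9][C@@H:6]1C(F)(F)F` on the board and read off what sits where. The three-atom partner `[CH:8]#[N+:3][CH2-:9]` has C8 and C9 as its two ends, with N3 between them. The alkene `C[C:5](C)=[CH:6]C(F)(F)F` carries two methyl groups on C5 and a trifluoromethyl group on C6. In the second member the alkene is `COC(=O)O[CH:6]=[C:5](C)C`, with a methoxycarbonyloxy group in that place on C6. The methyl groups on C5 stay as they are. The one change therefore sits directly on an atom that gains a bond: C9-C6 forms, and C8-C5 forms at the other end of the alkene. The product `CC1(C)C=NC[C@@H]1C(F)(F)F` has a five-membered ring.

What would one expect from these drawings? The forecaster pictured C9 as the nucleophilic end of the three-atom partner, probably mistakenly, since that end is usually taken to be C8. It reasoned that the main gain would come from donation into the empty orbital of the alkene. The trifluoromethyl group was expected to pull that orbital down and to leave a partial positive charge on C6, which is probably the wrong carbon, as C5 should be the more positive end of this alkene. The oxygen of the other group was expected to push electron density into the double bond and to raise that orbital. The forecaster inferred, probably wrongly since the oxygen's donation goes mainly to C5, that C9 would meet repulsion at C6 in that member. It concluded that the trifluoromethyl member would have the lower barrier, and that this mismatch would open a gap of a definite size.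

Unless something else is named, an energy here is an electronic energy at ωB97M-V/def2-TZVP on geometries from B3LYP-D3(BJ)/def2-SVP in the gas phase and a barrier is counted from the separated molecules. On the order of the two members, the blind forecast that the trifluoromethyl member would have the lower barrier holds: the barrier in electronic energy above the separated molecules at ωB97M-V/def2-TZVP//B3LYP-D3(BJ)/def2-SVP in the gas phase for the trifluoromethyl member, 5.8 kcal/mol, is lower than that for the methoxycarbonyloxy member, 10.7 kcal/mol. The blind forecast of 3.0 kcal/mol for the gap by which the trifluoromethyl member would lie below the other, both barriers taken in electronic energy above the separated molecules at ωB97M-V/def2-TZVP//B3LYP-D3(BJ)/def2-SVP in the gas phase, came out 1.9 kcal/mol too small, which counts as a hit. Between the two members, the barrier in electronic energy above the separated molecules at ωB97M-V/def2-TZVP//B3LYP-D3(BJ)/def2-SVP in the gas phase of the methoxycarbonyloxy member lies 4.9 kcal/mol above that of the trifluoromethyl member.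

Now to the transition states. We take C9-C6 at the changed carbon, then C8-C5 at the other end. The bond orders are of Wiberg's kind, in the IAO basis, at B3LYP-D3(BJ)/def2-SVP. The two members are about the same in the mean share of their change in bond order that the two forming bonds have made, the share of its change in bond order that C8-C5 has made and the share of its change in bond order that C9-C6 has made, all at the transition state. C9-C6 and C8-C5 are about equally far along at the transition state of the methoxycarbonyloxy member. How evenly do the two new bonds change in each member? The synchronicity at the transition state of the trifluoromethyl member, 0.89, is smaller than that at the transition state of the methoxycarbonyloxy member, 1.00. Where on the path do these saddle points stand? The transition state is early in both members. And where does the step end? The reaction energy in electronic energy between the separate, relaxed molecules of the two sides at ωB97M-V/def2-TZVP//B3LYP-D3(BJ)/def2-SVP in the gas phase for the trifluoromethyl member, -76.1 kcal/mol, and that for the methoxycarbonyloxy member, -75.8 kcal/mol, are about the same. We close with the two barriers at the geometries' own level, where the barrier in electronic energy above the separated molecules at B3LYP-D3(BJ)/def2-SVP in the gas phase for the methoxycarbonyloxy member, 8.0 kcal/mol, is higher than that for the trifluoromethyl member, 2.6 kcal/mol.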